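A sceptic begins with the inventory. What could the forecaster see? It had the drawing `C[C@H:1]1[CH:8]=[C:3](C(F)F)[CH2:2][N:7]=[N:6]1`, a six-membered ring holding two adjacent nitrogen atoms. In that drawing N7 is doubly bonded to N6, C8 is doubly bonded to C3, C1 bears a methyl group, C3 bears a difluoromethyl group and C2 is a methylene. It also had the products, `[CH2:2]=[C:3](/[CH:8]=[CH:1]/C)C(F)F` and `[N:7]#[N:6]`. It knew which bonds change: C1-N6 and C2-N7 break, and the atoms N7 and N6 leave as dinitrogen. What it lacked was any energy or any distance from a calculation.

The step drawn here, read from left to right, is a retro-Diels-Alder loss of dinitrogen from a 3,6-dihydropyridazine to a diene.

Three things have to be known here: how high the barrier stands, how long the two breaking bonds are at the transition state, and where that transition state sits on the path.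

The forecaster reasoned that the step would run strongly downhill in free energy, because dinitrogen would leave as a very stable free gas. With that driving force the transition state should come early, and the two carbon-nitrogen bonds should be stretched only moderately beyond a normal single bond. The forecaster mistakenly assumed that a ring of this kind would need heating, though such rings lose dinitrogen even below room temperature, and it inferred its barrier from that assumption. The substituents should tell the two bonds apart. The forecaster reasoned that the methyl group on C1 would stabilise the developing radical or allylic character there. The difluoromethyl group on C3 was thought to offer little stabilisation to the new methylene end at C2. C1-N6 was therefore expected to be the longer partial bond, with C2-N7 somewhat shorter.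

Each of those expectations needs a number to stand against. Energies come next, and barriers are counted from the minimum at the reactant end of the path; unless something else is named they are given in free energy (low modes after Grimme, 1 atm), in the gas phase, at ωB97M-V/def2-TZVP//B3LYP-D3(BJ)/def2-SVP. What is the overall balance of the step? The calculation arrives at a reaction energy in free energy (low modes after Grimme, 1 atm) between the minima at the two ends of the path at ωB97M-V/def2-TZVP//B3LYP-D3(BJ)/def2-SVP in the gas phase that comes to -41.6 kcal/mol. And how high is the climb on the way there? The computed path has a 10.1 kcal/mol barrier in free energy (low modes after Grimme, 1 atm) above the minimum at the reactant end of the path at ωB97M-V/def2-TZVP//B3LYP-D3(BJ)/def2-SVP in the gas phase. The blind forecast of 32.0 kcal/mol for the barrier in free energy (low modes after Grimme, 1 atm) above the minimum at the reactant end of the path at ωB97M-V/def2-TZVP//B3LYP-D3(BJ)/def2-SVP in the gas phase came out 21.9 kcal/mol too high.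

Is the top of that climb a genuine saddle point? The optimised structure has a single imaginary frequency of 499i cm-1, and the path runs in one stage.

Now the geometry, taken one bond at a time, beginning on the side that carries the methyl group. The optimised structures have C1-N6 measuring 1.52 Å at the reactant end of the path and C1-N6 measuring 1.90 Å at the transition state. For this bond, the forecast of 2.15 Å for C1-N6 came out 0.25 Å too long.

The bond at the methylene end needs the same check. Here the geometries show C2-N7 measuring 1.50 Å at the reactant end of the path and C2-N7 measuring 1.77 Å at the transition state. The forecast of 2.05 Å for C2-N7 came out 0.28 Å too long. Set side by side, C1-N6 at the transition state, 1.90 Å, is longer than C2-N7, 1.77 Å.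

Distances leave one question open: how far has each bond travelled between its two end states? That needs a measure, and by bond order is meant the Wiberg bond order in the IAO basis, by charge the IAO charge, at B3LYP-D3(BJ)/def2-SVP. For the breaking pair, the saddle-point structure has C1-N6 with a bond order of 0.53 at the transition state and C2-N7 with a bond order of 0.63. Between the two nitrogen atoms it has N7-N6 with a bond order of 2.36. Along the carbon chain it has C1-C8 with a bond order of 1.29, C3-C2 with a bond order of 1.23 and C8-C3 with a bond order of 1.53.

How is the motion across the saddle point shared out? Of the stretching of the two breaking bonds in the imaginary mode, C1-N6 makes up 50%. The pair can be put into one figure as well, and the computed structure has a synchronicity of 0.89 at the transition state.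

What remains is to turn the bond orders into distance travelled. C1-N6 has covered 43% of the way to its product bond order at the transition state, and C2-N7 has covered 34% of the way to its product bond order. On average the two breaking bonds stand at 38% of their change in bond order. As to where the saddle point stands on the path, the blind forecast that the transition state would be early holds: the transition state is early.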